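`FC(F)(F)[C:7]#[N+:5][O-:1].C[C:2](C)=[CH:9]c1ccoc1`

The ring in which the bonds change has five atoms at the saddle point, C7, N5, O1, C9 and C2, and the reaction as drawn shows where each of them comes from: `FC(F)(F)[C:7]#[N+:5][O-:1].C[C:2](C)=[CH:9]c1ccoc1>>C[C:2]1(C)[C:7](C(F)(F)F)=[N:5][O:1][C@H:9]1c1ccoc1`. As drawn, from left to right, this step is a 1,3-dipolar cycloaddition of a nitrile oxide to an alkene.

One reactant, `[O-:1][N+:5]#[C:7]C(F)(F)F`, has C7 bearing the trifluoromethyl group and standing in a triple bond to N5; N5 carries O1, with a positive formal charge on N5 and a negative one on O1. In the other reactant, `C[C:2](C)=[CH:9]c1ccoc1`, a double bond joins C2, which bears two methyl groups, to C9, which bears the furan ring and one hydrogen. Two bonds form, C7-C2 and O1-C9. C2-C9 drops to a single bond. In the product, `C[C:2]1(C)[C:7](C(F)(F)F)=[N:5][O:1][C@H:9]1c1ccoc1`, C7 and N5 are joined by a double bond, the formal charges are gone, and C2, C7, N5, O1 and C9 make up a closed ring with the furan ring as a substituent on C9.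

The saddle point and the minima on both sides were optimised at B3LYP-D3(BJ)/def2-SVP, and every other level in this discussion is a single point on those structures. What stays open is a matter of numbers. How high does this saddle point stand above the two reactants? How far does that number differ when the basis set changes and the functional stays, and how far when the functional changes and the basis set stays? And what does the energy of the whole step come to at each level? The level is B3LYP-D3(BJ)/def2-SVP in the gas phase, the energies are given in electronic energy and a barrier is counted from the separated molecules, unless something else is named.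

The differences between levels come before the barriers. For the basis set, going from B3LYP-D3(BJ)/def2-SVP to B3LYP-D3(BJ)/def2-TZVP//B3LYP-D3(BJ)/def2-SVP, in electronic energy in the gas phase, raises the barrier, counted from the separated molecules, by 3.5 kcal/mol. Two further functionals remain, each with the basis set of the geometry's own level. For the first of them, going from B3LYP-D3(BJ)/def2-SVP to PBE0-D3(BJ)/def2-SVP//B3LYP-D3(BJ)/def2-SVP, in electronic energy in the gas phase, raises the barrier, counted from the separated molecules, by 1.4 kcal/mol. For the other, going from B3LYP-D3(BJ)/def2-SVP to ωB97X-D/def2-SVP//B3LYP-D3(BJ)/def2-SVP, in electronic energy in the gas phase, raises the barrier, counted from the separated molecules, by 4.9 kcal/mol.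

Now the barriers themselves, taken in the same order. The series opens with a barrier that comes to 6.8 kcal/mol above the separated molecules, in electronic energy at B3LYP-D3(BJ)/def2-SVP in the gas phase. The calculation then arrives at a barrier that comes to 10.3 kcal/mol above the separated molecules, in electronic energy at B3LYP-D3(BJ)/def2-TZVP//B3LYP-D3(BJ)/def2-SVP in the gas phase. Beside these stands a barrier that comes to 8.2 kcal/mol above the separated molecules, in electronic energy at PBE0-D3(BJ)/def2-SVP//B3LYP-D3(BJ)/def2-SVP in the gas phase. The series ends with a barrier that comes to 11.7 kcal/mol above the separated molecules, in electronic energy at ωB97X-D/def2-SVP//B3LYP-D3(BJ)/def2-SVP in the gas phase.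

The other end of the path remains, where the closed ring of the product stands against the two reactants. For the whole step the computed values begin with a reaction energy that comes to -46.6 kcal/mol between the separate, relaxed molecules of the two sides, in electronic energy at B3LYP-D3(BJ)/def2-SVP in the gas phase. Next comes a reaction energy that comes to -41.4 kcal/mol between the separate, relaxed molecules of the two sides, in electronic energy at B3LYP-D3(BJ)/def2-TZVP//B3LYP-D3(BJ)/def2-SVP in the gas phase. The third entry is a reaction energy that comes to -52.9 kcal/mol between the separate, relaxed molecules of the two sides, in electronic energy at PBE0-D3(BJ)/def2-SVP//B3LYP-D3(BJ)/def2-SVP in the gas phase. The fourth and closing entry is a reaction energy that comes to -54.5 kcal/mol between the separate, relaxed molecules of the two sides, in electronic energy at ωB97X-D/def2-SVP//B3LYP-D3(BJ)/def2-SVP in the gas phase. Outside that comparison, ωB97M-V/def2-TZVP, which benchmarks usually find more accurate, gives this step a reaction energy of -55.2 kcal/mol on the same geometries.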